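Two reactants are compared, `C=[C:1](N)[CH:8](C)[C-:3]=[NH2+:2]` and `C=[C:1](N)[C:8](C)(C)[C-:3]=[NH2+:2]`, and what they share can be read from the drawing. C1 carries an amino group and a methylene end, and it is bonded to C8. C3 is bonded to C8 and, by a double bond, to N2; C3 bears a formal negative charge and N2 a formal positive one. The reaction of the first reactant is `C=[C:1](N)[CH:8](C)[C-:3]=[NH2+:2]>>C=[C:1](N)/[C:3]([NH2:2])=[CH:8]\C`. In both members C3-C1 forms and C1-C8 breaks, while C3-N2 drops to a single bond and C3-C8 rises to a double bond. The unit made of C1, its amino group and its methylene end thus moves from C8 to C3. At the transition state three of the four labelled atoms form a ring, and a bond that changes lies outside it.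

The one change sits on C8: the hydrogen member has a hydrogen and a methyl there, and the methyl member has two methyls. C8 is itself a reacting atom, losing its bond to C1 and gaining double-bond character to C3.

The forecaster reasoned that a bond from a carbon with two methyls would be weaker and easier to stretch. It also expected the two methyls to compress the angle at C8 and bring C1 and C3 closer. The forecaster argued that the new double bond would be a more substituted alkene in the methyl member. A more downhill reaction should then benefit the transition state as well. The forecaster concluded that the methyl member would have the lower barrier, and it guessed the size of the gap as well.

Energies are given in electronic energy at ωB97M-V/def2-TZVP//B3LYP-D3(BJ)/def2-SVP in the gas phase, unless something else is named, and a barrier is counted from the minimum at the reactant end of the path. The blind forecast that the methyl member would have the lower barrier holds: the barrier in electronic energy above the minimum at the reactant end of the path at ωB97M-V/def2-TZVP//B3LYP-D3(BJ)/def2-SVP in the gas phase for the methyl member, 36.8 kcal/mol, is lower than that for the hydrogen member, 42.0 kcal/mol. On the size of the gap, the blind forecast of 2.0 kcal/mol for the gap by which the methyl member would lie below the other, both barriers taken in electronic energy above the minimum at the reactant end of the path at ωB97M-V/def2-TZVP//B3LYP-D3(BJ)/def2-SVP in the gas phase, came out 3.2 kcal/mol too small. From one member to the other, the barrier in electronic energy above the minimum at the reactant end of the path at ωB97M-V/def2-TZVP//B3LYP-D3(BJ)/def2-SVP in the gas phase of the methyl member lies 5.2 kcal/mol below that of the hydrogen member.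

The varied group sits on C8, the carbon that C1-C8 leaves. How far have C1-C8 and C3-C1 each come at the transition state? The bond orders are of Wiberg's kind, in the IAO basis and the charges are IAO charges, at B3LYP-D3(BJ)/def2-SVP. The two members are about the same in the share of its change in bond order that C3-C1 has made, the share of its change in bond order that C1-C8 has made, the charge on C3 and the charge on C1, all at the transition state. Comparing the two bonds inside one member at a time, C3-C1 is further along than C1-C8 at the transition state of the hydrogen member, and C3-C1 is further along than C1-C8 at the transition state of the methyl member. As for the position along the path, the transition state is central in both members. At C8, the carbon that carries the varied group, the charge on C8 at the transition state of the hydrogen member, -0.04 e, is more negative than that at the transition state of the methyl member, 0.09 e.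

At the product end stand `C=[C:1](N)/[C:3]([NH2:2])=[CH:8]\C` and `C=[C:1](N)[C:3]([NH2:2])=[C:8](C)C`, each with its new double bond between C3 and C8. The reaction energy in electronic energy between the minima at the two ends of the path at ωB97M-V/def2-TZVP//B3LYP-D3(BJ)/def2-SVP in the gas phase for the hydrogen member, -30.3 kcal/mol, is higher than that for the methyl member, -32.5 kcal/mol.

Two further barriers remain. The hydrogen member has a barrier for the hydrogen member of 39.6 kcal/mol in electronic energy above the minimum at the reactant end of the path at B3LYP-D3(BJ)/def2-SVP in the gas phase. The methyl member has a barrier for the methyl member of 34.1 kcal/mol in electronic energy above the minimum at the reactant end of the path at B3LYP-D3(BJ)/def2-SVP in the gas phase.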